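The problem concerns the rearrangement `C[C:9]1=[C:6](O)[N:2](O)[CH2:8]O1>>C[C:9]1(/[C:6](O)=[N:2]/O)O[CH2:8]1`, in which one molecule gives one molecule. How high is the barrier, and which of the two bonds that form and break has changed by the greater share at the transition state? The convention for the answer is this: what follows is electronic energy at B3LYP-D3/TZVP in the gas phase wherever nothing else is named, with each barrier counted from the reactant as the data set optimised it on its own. The saddle point and the energies, at B3LYP-D3/TZVP, come from the RGD1 data set, which assigned the saddle point to this reaction with a trained classifier and reports no path followed from it at a DFT level; ours, on the data set's geometries, are the bond orders and charges, at B3LYP-D3(BJ)/def2-SVP.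

The solution begins with the drawn structures. The reactant `C[C:9]1=[C:6](O)[N:2](O)[CH2:8]O1` is a five-membered ring that holds N2, C6, C9, the ring oxygen and the methylene carbon C8. N2 and C6 each bear a hydroxyl group, and C9 bears a methyl group. In the product `C[C:9]1(/[C:6](O)=[N:2]/O)[CH2:8]O1` the ring has three members: C8, C9 and the oxygen. C6 and N2 stand outside it as a side chain on C9. Two bonds must therefore be exchanged. C8-N2 breaks and C8-C9 forms. Beside them, C6-C9 drops to a single bond and N2-C6 rises to a double bond. The reacting atoms C8, N2, C6 and C9 make up a ring of four atoms at the transition state.

What would one expect from the structures alone? The forecaster reasoned that a saturated carbon is handed from nitrogen to a carbon two bonds away while it stays bonded to the ring oxygen. It thought that such a shift should be intrinsically costly, and that closing a three-membered ring would add to the cost. The forecaster argued that the hydroxyl on N2 should make the nitrogen a better leaving partner. It reasoned that the hydroxyl on C6 would support the new carbon-nitrogen double bond. In the forecaster's view these groups would ease the barrier but could not make the shift cheap. The forecaster pictured C8 roughly between N2 and C9, with the old bond stretched and the new bond long.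

On the height of the step, the calculation gives a barrier in electronic energy at B3LYP-D3/TZVP in the gas phase (above the reactant as the data set optimised it on its own) that comes to 50.0 kcal/mol. On that quantity, the blind forecast of 42.0 kcal/mol for the barrier in electronic energy at B3LYP-D3/TZVP in the gas phase (above the reactant as the data set optimised it on its own) came out 8.0 kcal/mol too low. The two sides are compared by a reaction energy in electronic energy at B3LYP-D3/TZVP in the gas phase (between the molecules of the two sides, each as the data set optimised it on its own) that comes to -1.6 kcal/mol. For the way back the calculation gives a 51.5 kcal/mol reverse barrier in electronic energy at B3LYP-D3/TZVP in the gas phase (above the product as the data set optimised it on its own).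

The next question is the geometry of the four-membered arrangement. The calculation places C8-C9 at 2.01 Å at the transition state and C8-N2 at 2.45 Å. On the forming bond, the forecast of 2.15 Å for C8-C9 came out 0.14 Å too long, which counts as a hit. On the breaking bond, the forecast of 2.05 Å for C8-N2 came out 0.40 Å too short.

Distances alone do not say what share of its change each bond has made, and bond orders are needed for that; the charges are IAO charges and the bond orders are of Wiberg's kind, in the IAO basis, at B3LYP-D3(BJ)/def2-SVP on the data set's geometries. The calculation finds C8-C9 with a bond order of 0.49 at the transition state and C8-N2 with a bond order of 0.20. On how far each has come: C8-C9 has made 50% of its change in bond order, and C8-N2 has made 81% of its change in bond order. The comparison asked for is then direct: at the transition state, C8-C9 is less advanced than C8-N2. The two bonds of the side chain appear as N2-C6 with a bond order of 1.56 at the transition state and C6-C9 with a bond order of 1.19. As to the position of the transition state, the two forming and breaking bonds have made 66% of their change in bond order on average, and the saddle point is late. The charges give a charge of -0.06 e on C8 at the transition state, a charge of -0.23 e on N2 and a charge of 0.12 e on C9.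

Answer: a barrier of 50.0 kcal/mol in electronic energy at B3LYP-D3/TZVP in the gas phase (above the reactant as the data set optimised it on its own); C8-N2 further along than C8-C9 at the transition state.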